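Counting the bonds to be made and broken starts from the reaction as drawn, `[N-:5]=[N+:1]=[O:3].CC(=O)[C:4]#[C:7]C(C)(C)C>>CC(=O)[c:4]1[n:5][n:1][o:3][c:7]1C(C)(C)C`. The step drawn here, read from left to right, is a 1,3-dipolar cycloaddition of nitrous oxide to an alkyne. Two bonds have to be made, O3-C7 and N5-C4, and the drawing has none that breaks outright. On the left stands nitrous oxide, `[N-:5]=[N+:1]=[O:3]`, an open chain of three atoms: N1 in the middle carries the formal positive charge, N5 at one end carries the formal negative charge, and O3 is the other end. Beside it stands the alkyne `CC(=O)[C:4]#[C:7]C(C)(C)C`, whose triple bond C7-C4 joins two carbons that bear no hydrogen: C4 carries an acetyl group and C7 a tert-butyl group. On the right stands one molecule, `CC(=O)[c:4]1[n:5][n:1][o:3][c:7]1C(C)(C)C`, with a five-membered ring of C4, N5, N1, O3 and C7, and without formal charges. Written with localised bonds, this ring has O3-N1 as a single bond, where nitrous oxide has a double bond, and C7-C4 as a double bond, where the alkyne has a triple bond. The drawing also fixes the orientation: the acetyl-bearing carbon is the ring neighbour of nitrogen, and the tert-butyl-bearing carbon is the ring neighbour of oxygen. Reaction energies are differences between the separate, relaxed molecules of the two sides; the geometries come from B3LYP-D3(BJ)/def2-SVP and stay the same at both levels; the comparison is of electronic energies in the gas phase. For this step the calculation gives a reaction energy of -43.7 kcal/mol at B3LYP/def2-SVP and of -50.4 kcal/mol at B3LYP-D3(BJ)/def2-SVP; the shift is -6.7 kcal/mol. Within the class, over 56 counted steps, the same change of level shifts the reaction energy by -5.3 kcal/mol in the median, by -6.6 kcal/mol to -4.1 kcal/mol in eight of ten; among those counted, this step lies under that span. For a further step in this class, its reaction energy at B3LYP/def2-SVP less 5.3 kcal/mol stands for the one at B3LYP-D3(BJ)/def2-SVP; 1.3 kcal/mol is the margin, as far as that span reaches from the median; that margin is on the change of level alone. Worked on this step, -43.7 kcal/mol less 5.3 kcal/mol makes -49.0 kcal/mol; the calculation at B3LYP-D3(BJ)/def2-SVP has -50.4 kcal/mol, a gap of 1.4 kcal/mol, outside the margin.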